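Let us put the step on the board: `CO[C:3]([N-:4][N+:9]#[C:8]C)=[O:5]>>CO[c:3]1[n:4][n:9][c:8](C)[o:5]1`. C3 carries the methoxy group, the carbonyl oxygen O5 and N4, which bears the negative charge. C8 carries the methyl group and is triply bonded to N9, which bears the positive charge. The step drawn here, read from left to right, is a ring closure of an N-acyl nitrile imine to a 1,3,4-oxadiazole. One new bond is drawn, C8-O5, and it joins the carbonyl oxygen to the carbon with the methyl group. In the same step, N4-C3 gains double-bond character, C8-N9 drops from a triple to a double bond and C3-O5 drops to a single bond. The product as drawn has a five-membered ring, with two adjacent nitrogens, the methoxy group on one ring carbon and the methyl group on the other.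

So what do we want to know? How high is the saddle point between these two ends? What happens to that number as we go from one kind of energy to the next? And from which minimum do we count?

We begin by fixing our terms: barriers are counted from the reactant at its lowest located minimum; unless something else is named they are given in electronic energy, in the gas phase, at ωB97M-V/def2-TZVP//B3LYP-D3(BJ)/def2-SVP. The calculation gives a 9.5 kcal/mol barrier in electronic energy above the reactant at its lowest located minimum at ωB97M-V/def2-TZVP//B3LYP-D3(BJ)/def2-SVP in the gas phase. Our next entry on the board is a 9.1 kcal/mol barrier in electronic energy with zero-point energy above the reactant at its lowest located minimum at ωB97M-V/def2-TZVP//B3LYP-D3(BJ)/def2-SVP in the gas phase. Enthalpy comes after that, with an 8.4 kcal/mol barrier in enthalpy above the reactant at its lowest located minimum at ωB97M-V/def2-TZVP//B3LYP-D3(BJ)/def2-SVP in the gas phase. For free energy we write down a 10.4 kcal/mol barrier in free energy (harmonic, 1 atm) above the reactant at its lowest located minimum at ωB97M-V/def2-TZVP//B3LYP-D3(BJ)/def2-SVP in the gas phase. Now we change the treatment of the low modes, and we have a 10.0 kcal/mol barrier in free energy (low modes after Grimme, 1 atm) above the reactant at its lowest located minimum at ωB97M-V/def2-TZVP//B3LYP-D3(BJ)/def2-SVP in the gas phase.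

One choice remains among the free energies. The standard state of a free energy names the reference to which each species is referred, and for a dissolved species that reference is a fixed concentration. With the harmonic treatment, we now have a 10.4 kcal/mol barrier in free energy (harmonic, 1 M) above the reactant at its lowest located minimum at ωB97M-V/def2-TZVP//B3LYP-D3(BJ)/def2-SVP in the gas phase. With the low modes after Grimme, the entry is a 10.0 kcal/mol barrier in free energy (low modes after Grimme, 1 M) above the reactant at its lowest located minimum at ωB97M-V/def2-TZVP//B3LYP-D3(BJ)/def2-SVP in the gas phase.

Now the starting point. Every number so far begins at the reactant at its lowest located minimum. The path itself begins at the minimum at its reactant end, and that gives us a second zero. From that zero, the computed saddle point stands at a 7.1 kcal/mol barrier in electronic energy above the minimum at the reactant end of the path at ωB97M-V/def2-TZVP//B3LYP-D3(BJ)/def2-SVP in the gas phase.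

Where does the step lead? The path shows a -24.0 kcal/mol reaction energy in electronic energy between the minima at the two ends of the path at B3LYP-D3(BJ)/def2-SVP in the gas phase. It also shows a -32.6 kcal/mol reaction energy in electronic energy between the minima at the two ends of the path at ωB97M-V/def2-TZVP//B3LYP-D3(BJ)/def2-SVP in the gas phase.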